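`c1csc([C:8]#[N+:2][O-:6])c1.CS[C:7]#[CH:3]`

The groups next to the reacting atoms can be read directly from the drawing. On one partner, a thiophene ring is bonded to C8, C8 is triply bonded to N2, and N2 carries O6; the formal charges are positive on N2 and negative on O6. On the other partner, a methylthio group is bonded through its sulfur to C7, C7 is triply bonded to C3, and C3 carries a hydrogen. The reaction as drawn is `c1csc([C:8]#[N+:2][O-:6])c1.CS[C:7]#[CH:3]>>CS[c:7]1[o:6][n:2][c:8](-c2cccs2)[cH:3]1`.

As drawn, from left to right, this step is a 1,3-dipolar cycloaddition of a nitrile oxide to an alkyne.

Two bonds form, C8-C3 and O6-C7. The product has a five-membered ring made up of C3, C7, O6, N2 and C8. The methylthio group stands on C7 beside O6, and the thiophene ring stands on C8 beside N2. At the saddle point, the reacting atoms form a ring of five atoms. The saddle point and the minima on both sides were optimised at B3LYP-D3(BJ)/def2-SVP in the gas phase, and every other level here is a single point on those structures. How high is the barrier at each level? What energy separates the two sides of the step at each level?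

The setting, unless another is named: electronic energy, B3LYP-D3(BJ)/def2-SVP, the gas phase, with a barrier measured from the separated molecules. The level of the geometry itself yields a 9.0 kcal/mol barrier at B3LYP-D3(BJ)/def2-SVP in the gas phase, in electronic energy, above the separated molecules. A single point on the same structures yields a 14.8 kcal/mol barrier at ωB97M-V/def2-TZVP//B3LYP-D3(BJ)/def2-SVP in the gas phase, in electronic energy, above the separated molecules. The remaining level yields a 15.4 kcal/mol barrier at ωB97X-D/6-311+G(d,p)//B3LYP-D3(BJ)/def2-SVP in the gas phase, in electronic energy, above the separated molecules.

Now the two sides of the step, taken in the same sequence of levels. The level of the geometry yields a reaction energy of -80.8 kcal/mol at B3LYP-D3(BJ)/def2-SVP in the gas phase, in electronic energy, between the separate, relaxed molecules of the two sides. The first single point yields a reaction energy of -85.1 kcal/mol at ωB97M-V/def2-TZVP//B3LYP-D3(BJ)/def2-SVP in the gas phase, in electronic energy, between the separate, relaxed molecules of the two sides. The second yields a reaction energy of -82.2 kcal/mol at ωB97X-D/6-311+G(d,p)//B3LYP-D3(BJ)/def2-SVP in the gas phase, in electronic energy, between the separate, relaxed molecules of the two sides.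

The barriers can also be set against the level at which the structures were optimised. Going from B3LYP-D3(BJ)/def2-SVP to ωB97M-V/def2-TZVP//B3LYP-D3(BJ)/def2-SVP, in electronic energy in the gas phase, raises the barrier, counted from the separated molecules, by 5.8 kcal/mol. In the same comparison, going from B3LYP-D3(BJ)/def2-SVP to ωB97X-D/6-311+G(d,p)//B3LYP-D3(BJ)/def2-SVP, in electronic energy in the gas phase, raises the barrier, counted from the separated molecules, by 6.4 kcal/mol.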